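`FC(F)(F)/[CH:8]=[CH:1]/[CH:6]=[O:3].C1C[CH:7]=[CH:5]1`

Two bonds have to be made, C8-C5 and O3-C7, and I write the step out before I touch them: `FC(F)(F)/[CH:8]=[CH:1]/[CH:6]=[O:3].C1C[CH:7]=[CH:5]1>>FC(F)(F)[C@H:8]1[CH:1]=[CH:6][O:3][C@H:7]2CC[C@@H:5]12`. As drawn, from left to right, this step is a hetero-Diels-Alder reaction of a heterodiene with an alkene.

I read the left side. O3 is the carbonyl oxygen, double-bonded to C6. C6 is joined to C1, C1 is double-bonded to C8, and C8 carries the trifluoromethyl group. The partner is a four-membered ring with one double bond, C5-C7.

Now the right side. C8-C5 is a new bond, and so is O3-C7. C6-O3 drops to a single bond. C8-C1 drops to a single bond. C1-C6 rises to a double bond. C5-C7 drops to a single bond. I count the new ring: O3, C6, C1, C8, C5, C7. That makes six atoms, and the ring shares C5 and C7 with the four-membered ring.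

The drawing takes me this far. The energies are still open. How high is the barrier? What is the reaction energy? How far do these numbers differ from level to level?

The calculation optimised the saddle point and the minima on both sides at B3LYP-D3(BJ)/def2-SVP. At the saddle point the reacting atoms form a ring of six atoms, and the shape is endo. Every other level I take up is a single point on those structures.

Unless something else is named, barriers are counted from the separated molecules and given in electronic energy, in the gas phase, at B3LYP-D3(BJ)/def2-SVP.

I begin at the geometry's own level, with a 10.9 kcal/mol barrier in electronic energy above the separated molecules at B3LYP-D3(BJ)/def2-SVP in the gas phase. Across the whole step I get a -42.1 kcal/mol reaction energy in electronic energy between the separate, relaxed molecules of the two sides at B3LYP-D3(BJ)/def2-SVP in the gas phase.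

I stay with the same functional and change the basis set. That single point returns a 10.7 kcal/mol barrier in electronic energy above the separated molecules at B3LYP-D3(BJ)/6-31G(d)//B3LYP-D3(BJ)/def2-SVP in the gas phase. For the two sides I read a -40.8 kcal/mol reaction energy in electronic energy between the separate, relaxed molecules of the two sides at B3LYP-D3(BJ)/6-31G(d)//B3LYP-D3(BJ)/def2-SVP in the gas phase. Going from B3LYP-D3(BJ)/def2-SVP to B3LYP-D3(BJ)/6-31G(d)//B3LYP-D3(BJ)/def2-SVP, in electronic energy in the gas phase, moves the barrier, counted from the separated molecules, by 0.2 kcal/mol: the two values count as about the same.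

Now I change the functional. I get a 13.5 kcal/mol barrier in electronic energy above the separated molecules at M06-2X/6-31G(d)//B3LYP-D3(BJ)/def2-SVP in the gas phase. Across the step I have a -47.1 kcal/mol reaction energy in electronic energy between the separate, relaxed molecules of the two sides at M06-2X/6-31G(d)//B3LYP-D3(BJ)/def2-SVP in the gas phase. Going from B3LYP-D3(BJ)/def2-SVP to M06-2X/6-31G(d)//B3LYP-D3(BJ)/def2-SVP, in electronic energy in the gas phase, raises the barrier, counted from the separated molecules, by 2.6 kcal/mol.

I keep that functional and change the basis set. Here I find a 15.6 kcal/mol barrier in electronic energy above the separated molecules at M06-2X/6-311+G(d,p)//B3LYP-D3(BJ)/def2-SVP in the gas phase. The two sides give a -42.7 kcal/mol reaction energy in electronic energy between the separate, relaxed molecules of the two sides at M06-2X/6-311+G(d,p)//B3LYP-D3(BJ)/def2-SVP in the gas phase. Going from B3LYP-D3(BJ)/def2-SVP to M06-2X/6-311+G(d,p)//B3LYP-D3(BJ)/def2-SVP, in electronic energy in the gas phase, raises the barrier, counted from the separated molecules, by 4.7 kcal/mol.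

Two levels remain, and they share one basis set. The next single point returns a 19.6 kcal/mol barrier in electronic energy above the separated molecules at ωB97X-D/def2-TZVP//B3LYP-D3(BJ)/def2-SVP in the gas phase. For the whole step I note a -39.3 kcal/mol reaction energy in electronic energy between the separate, relaxed molecules of the two sides at ωB97X-D/def2-TZVP//B3LYP-D3(BJ)/def2-SVP in the gas phase. Going from B3LYP-D3(BJ)/def2-SVP to ωB97X-D/def2-TZVP//B3LYP-D3(BJ)/def2-SVP, in electronic energy in the gas phase, raises the barrier, counted from the separated molecules, by 8.7 kcal/mol.

The final single point gives an 18.1 kcal/mol barrier in electronic energy above the separated molecules at ωB97M-V/def2-TZVP//B3LYP-D3(BJ)/def2-SVP in the gas phase. Across the step I read a -40.7 kcal/mol reaction energy in electronic energy between the separate, relaxed molecules of the two sides at ωB97M-V/def2-TZVP//B3LYP-D3(BJ)/def2-SVP in the gas phase. Going from B3LYP-D3(BJ)/def2-SVP to ωB97M-V/def2-TZVP//B3LYP-D3(BJ)/def2-SVP, in electronic energy in the gas phase, raises the barrier, counted from the separated molecules, by 7.2 kcal/mol.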